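`C[N+:2](=[CH2:1])[N-:8]C(=O)C(F)(F)F.CC(=O)O[CH:5]=[CH2:7]>>CC(=O)O[C@@H:5]1[CH2:1][N:2](C)[N:8](C(=O)C(F)(F)F)[CH2:7]1`

`C[N+:2](=[CH2:1])[N-:8]C(=O)C(F)(F)F.COC(=O)[CH:5]=[CH2:7]>>COC(=O)[C@H:5]1[CH2:1][N:2](C)[N:8](C(=O)C(F)(F)F)[CH2:7]1`

One class holds both reactions shown: taken from left to right as drawn, either one is a 1,3-dipolar cycloaddition of an azomethine imine to an alkene.

The acetoxy member and the methoxycarbonyl member both start from one and the same azomethine imine: a chain of C1, N2 and N8. C1 is a methylene end, double-bonded to N2. N2 carries a methyl group and a positive charge, and N8 carries a negative charge and the trifluoroacetyl group. The partner on the left-hand side is an alkene in each case, with C7 as its methylene end and C5 as the carbon that bears one group. On the right-hand side of each reaction stands a single molecule, a saturated five-membered ring of C5, C1, N2, N8 and C7, and the two formal charges are gone. The right-hand side has two bonds that the left-hand side has not: C1-C5 and N8-C7. Two double bonds are gone: C1-N2 drops to a single bond, and C5-C7 drops to a single bond. The one group that is changed stands on C5. In the acetoxy member it is the acetoxy group, joined to C5 through its single-bonded oxygen. In the methoxycarbonyl member it is the methoxycarbonyl group, joined to C5 through its carbonyl carbon. On the left-hand side this group stands directly on a carbon of the reacting double bond. On the right-hand side it stands on the ring carbon C5, an end of the new bond C1-C5, and next to C7, an end of the new bond N8-C7.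

Lower means more negative or less positive, and a lower member is named only where the two differ by more than 1.0 kcal/mol; what is compared throughout is the electronic reaction energy in the gas phase; right-hand side less left-hand side, taken between the separate, relaxed molecules of the two sides: that is either member's reaction energy; at neither level is a structure relaxed again: reactants and products stand as optimised at B3LYP-D3(BJ)/def2-SVP.

For the reaction energy at M06-2X/def2-TZVP the calculation returns -44.6 kcal/mol for the acetoxy member and -43.5 kcal/mol for the methoxycarbonyl member; the two differ by 1.1 kcal/mol, with the acetoxy member the lower.

Taken at ωB97M-V/def2-TZVP, the reaction energy is -47.5 kcal/mol in the acetoxy member's case and -45.9 kcal/mol in the methoxycarbonyl member's; the acetoxy member's reaction energy is the lower of the two, by 1.6 kcal/mol.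

The difference, the methoxycarbonyl member's reaction energy less the acetoxy member's, is what a formal exchange would cost or give: the methoxycarbonyl member's reaction forwards together with the acetoxy member's backwards.

Putting ωB97M-V/def2-TZVP in place of M06-2X/def2-TZVP shifts the acetoxy member's reaction energy by -2.9 kcal/mol and the methoxycarbonyl member's by -2.4 kcal/mol; the difference between the two changes by 0.5 kcal/mol, from +1.1 kcal/mol to +1.6 kcal/mol.

In this class, where 288 pairs of 303 reactions are counted, the median sizes are 2.9 kcal/mol for the shift of a reaction energy and 0.2 kcal/mol for the change of a difference; in eight pairs out of ten the change stays at 0.5 kcal/mol or less; of 196 pairs with a lower member at M06-2X/def2-TZVP, that member is still the lower at ωB97M-V/def2-TZVP in 187, the other one in none, and the call is too close in 9; this pair is one of the pairs counted for the class.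

If a further pair from the class is to be judged, estimate the difference at ωB97M-V/def2-TZVP by the one at M06-2X/def2-TZVP; eight times out of ten the two lie within 0.5 kcal/mol; the ranking is kept in 187 of 196 ranked pairs; single reaction energies are shifted at least twice as much, 2.9 kcal/mol against 0.2 kcal/mol in the median; the counts compare one setting with the other and give no verdict on either level.

This pair: a change of 0.5 kcal/mol in the difference, within the 0.5 kcal/mol that covers eight pairs in ten; at M06-2X/def2-TZVP as at ωB97M-V/def2-TZVP, the lower reaction energy belongs to the acetoxy member.

How often such an estimate holds was counted on some computed cases of the class; for further cases it may hold less often.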